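I start with what is drawn. One molecule is the aryl azide `FC(F)(F)c1ccc([N:7]=[N+:4]=[N-:3])cc1`. N7 carries the benzene ring, and that ring has a trifluoromethyl group opposite the azide. N4 is the middle nitrogen with the formal positive charge. N3 is the end nitrogen with the formal negative charge. The other molecule is the nitroalkene `C/[CH:8]=[CH:2]/[N+](=O)[O-]`. C8 bears a methyl group. C2 bears the nitro group. The two carbons are joined by a double bond.

Now the product, `C[C@H:8]1[N:7](c2ccc(C(F)(F)F)cc2)[N:4]=[N:3][C@@H:2]1[N+](=O)[O-]`. I trace the new connections. N7-C8 forms. N3-C2 forms. So the aryl-bearing nitrogen ends up beside the methyl-bearing carbon, and the end nitrogen beside the nitro-bearing carbon. The ring as drawn in the product has five members: C8, N7, N4, N3, C2. C8-C2 drops to a single bond, and so does N7-N4. The methyl and nitro groups stay on neighbouring ring carbons. That settles the bookkeeping.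

I need a convention before any energy: energies are given in electronic energy at B3LYP-D3(BJ)/def2-SVP in the gas phase, unless something else is named, and a barrier is counted from the separated molecules. The saddle point and the minima on both sides were optimised there, and every other level is a single point on those structures.

What is open? How high is the barrier at the geometry's own level? What does each other level give for this same saddle point? By how much does each differ from the first?

I take the starting value first. The optimisation level yields a barrier of 12.8 kcal/mol in electronic energy above the separated molecules at B3LYP-D3(BJ)/def2-SVP in the gas phase.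

Next I change the functional and keep the basis set. That single point has a barrier of 12.6 kcal/mol in electronic energy above the separated molecules at PBE0-D3(BJ)/def2-SVP//B3LYP-D3(BJ)/def2-SVP in the gas phase. Then the other basis set. Here I find a barrier of 15.8 kcal/mol in electronic energy above the separated molecules at PBE0-D3(BJ)/def2-TZVP//B3LYP-D3(BJ)/def2-SVP in the gas phase. Two levels remain. One of them puts a barrier of 18.5 kcal/mol in electronic energy above the separated molecules at ωB97M-V/def2-TZVP//B3LYP-D3(BJ)/def2-SVP in the gas phase on this step. The other comes out with a barrier of 20.6 kcal/mol in electronic energy above the separated molecules at ωB97X-D/def2-TZVP//B3LYP-D3(BJ)/def2-SVP in the gas phase.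

Now the shifts, in the same order. To begin, going from B3LYP-D3(BJ)/def2-SVP to PBE0-D3(BJ)/def2-SVP//B3LYP-D3(BJ)/def2-SVP, in electronic energy in the gas phase, moves the barrier, counted from the separated molecules, by 0.2 kcal/mol, which counts as about the same. Next, going from B3LYP-D3(BJ)/def2-SVP to PBE0-D3(BJ)/def2-TZVP//B3LYP-D3(BJ)/def2-SVP, in electronic energy in the gas phase, raises the barrier, counted from the separated molecules, by 3.0 kcal/mol. After that, going from B3LYP-D3(BJ)/def2-SVP to ωB97M-V/def2-TZVP//B3LYP-D3(BJ)/def2-SVP, in electronic energy in the gas phase, raises the barrier, counted from the separated molecules, by 5.7 kcal/mol. Finally, going from B3LYP-D3(BJ)/def2-SVP to ωB97X-D/def2-TZVP//B3LYP-D3(BJ)/def2-SVP, in electronic energy in the gas phase, raises the barrier, counted from the separated molecules, by 7.8 kcal/mol.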